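How high is the barrier for closing this ring, and how much does that number depend on the level of theory?

Start with the bonds, in the reaction as drawn: `C[C-:7]([CH:8]=[CH2:9])[N+:5](c1cccc(Cl)c1)=[CH2:3]>>C[C:7]1=[CH:8][CH2:9][CH2:3][N:5]1c1cccc(Cl)c1`. C3-C9 forms, joining the two methylene ends of the chain. N5-C3 drops to a single bond, C8-C9 drops to a single bond, and C7-C8 rises to a double bond. On the left, the drawing puts a negative charge on C7 and a positive charge on N5. On the right, the formal charges are gone. The product has a five-membered ring, with the chlorophenyl group on its nitrogen and the methyl group on the neighbouring ring carbon.

The step drawn here, read from left to right, is a 1,5-electrocyclisation of a C-vinyl azomethine ylide.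

Now to your question. The saddle point and the minima on both sides were optimised at B3LYP-D3(BJ)/def2-SVP, and each other level is a single point on those geometries. How high is the saddle point above the reactant? How much energy separates reactant and product? And what do the other levels make of the same structures?

Energies are given in electronic energy at B3LYP-D3(BJ)/def2-SVP in the gas phase and a barrier is counted from the reactant at its lowest located minimum, unless something else is named.

Begin with the level of the geometries, where the ring closure comes out with a barrier of 10.8 kcal/mol in electronic energy above the reactant at its lowest located minimum at B3LYP-D3(BJ)/def2-SVP in the gas phase. Between the two ends of the step, the calculation has a -42.0 kcal/mol reaction energy in electronic energy between the reactant and the product, each at its lowest located minimum at B3LYP-D3(BJ)/def2-SVP in the gas phase.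

Next, the same saddle point carries a barrier of 10.1 kcal/mol in electronic energy above the reactant at its lowest located minimum at B3LYP/6-31G(d)//B3LYP-D3(BJ)/def2-SVP in the gas phase. For the two minima, this single point yields a -44.0 kcal/mol reaction energy in electronic energy between the reactant and the product, each at its lowest located minimum at B3LYP/6-31G(d)//B3LYP-D3(BJ)/def2-SVP in the gas phase. How far apart are the two barriers? In electronic energy in the gas phase, the change from B3LYP-D3(BJ)/def2-SVP to B3LYP/6-31G(d)//B3LYP-D3(BJ)/def2-SVP moves the barrier, counted from the reactant at its lowest located minimum, by 0.7 kcal/mol: the two values count as about the same.

Again on the unchanged structures, the ring closure now has a barrier of 11.6 kcal/mol in electronic energy above the reactant at its lowest located minimum at B3LYP-D3(BJ)/def2-TZVP//B3LYP-D3(BJ)/def2-SVP in the gas phase. On the product side, we read a -38.6 kcal/mol reaction energy in electronic energy between the reactant and the product, each at its lowest located minimum at B3LYP-D3(BJ)/def2-TZVP//B3LYP-D3(BJ)/def2-SVP in the gas phase. And the distance from the barrier at the level of the geometries? In electronic energy in the gas phase, the change from B3LYP-D3(BJ)/def2-SVP to B3LYP-D3(BJ)/def2-TZVP//B3LYP-D3(BJ)/def2-SVP moves the barrier, counted from the reactant at its lowest located minimum, by 0.8 kcal/mol: the two values count as about the same.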